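Look at `Fc1c(F)c(F)c([C@@H:3]2[CH:4]=[CH:7][CH:9]=[CH:2]2)c(F)c1F>>Fc1c(F)c(F)c([C:3]2=[CH:4][CH:7]=[CH:9][CH2:2]2)c(F)c1F` and name the bonds that have to be made and broken: H3-C2 forms and H3-C3 breaks. As drawn, from left to right, this step is a [1,5]-sigmatropic hydrogen shift. What is the reactant, then? Read it as a five-membered carbon ring, with the atoms in the order C3, C4, C7, C9, C2 and back to C3. You find two double bonds in it, C4-C7 and C9-C2, and the single bond C7-C9 joins them. C3 is the one saturated atom of that ring. What does it bear? H3, its two ring neighbours C4 and C2, and a pentafluorophenyl group: a benzene ring with fluorine on all five of its free positions. What sits at the other reacting atom? C2 bears one hydrogen of its own, and you see it bonded to C3 and, by its double bond, to C9. C4, C7 and C9 each bear one hydrogen as well, and those hydrogens stay where they are. Where does H3 go? To C2, the ring neighbour of C3. And the double bonds? C4-C7 drops to a single bond, and C9-C2 drops to a single bond. C3-C4 rises to a double bond, and C7-C9 rises to a double bond. The pentafluorophenyl group keeps its place on C3, and its own bonds stay untouched. What is new in the product? C2 is now the saturated ring atom and bears two hydrogens, the former H3 and its own, and C3 bears the pentafluorophenyl group and a double bond to C4. Geometries from B3LYP-D3(BJ)/def2-SVP; on them electronic energies in the gas phase, barriers from the reactant at its lowest located minimum. Between B3LYP-D3(BJ)/def2-SVP and B3LYP-D3(BJ)/def2-TZVP this step's barrier moves by +1.6 kcal/mol: from 23.6 kcal/mol to 25.2 kcal/mol. That move has a median of +1.4 kcal/mol in its class (502 steps computed alike) and runs from +0.7 kcal/mol to +1.9 kcal/mol in eight of ten: this step lies inside that span. In eight of ten or more of these steps the class's median, added to the barrier at B3LYP-D3(BJ)/def2-SVP, gave the barrier at B3LYP-D3(BJ)/def2-TZVP to within 0.7 kcal/mol: on a next step of the class computed alike allow for that much. On this step itself 23.6 kcal/mol with the median added gives 25.0 kcal/mol, 0.2 kcal/mol from the 25.2 kcal/mol at B3LYP-D3(BJ)/def2-TZVP: within that allowance.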